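In `O(c1cc2CC[N:5]([C@H](C#C)c2cc1O)C)C.[Cl:7][CH2:6]C(NC)=O>>C#C[C@@H]1c2cc(O)c(OC)cc2CC[N@@+:5]1(C)[CH2:6]C(=O)NC.[Cl-:7]`, N5 of the substrate is a ring nitrogen that carries a methyl group, and one ring neighbour of N5 is a benzylic carbon bearing the ethynyl group. In the chloroacetamide, C6 is a methylene carbon that bears Cl7 and the amide carbonyl carbon. Both reactants are neutral, and the products are a cation with a positive N5 and a chloride anion. As drawn, the step is a displacement of halide from an alkyl halide by a tertiary amine. N5-C6 forms and C6-Cl7 breaks.

From the structures alone, the forecaster reasoned that separating two charges from neutral partners would be costly. The forecaster expected the amide carbonyl to activate C6, and it thought that the amide hydrogen could lean toward the leaving chloride. The tertiary amine should also donate well and spread the positive charge over its alkyl groups. Against this, the ring, the methyl group and the branched carbon beside N5 should shield that nitrogen. The ethynyl group should lower the nucleophilicity of N5 slightly. The forecaster concluded that the barrier would rest on the balance of these effects. The carbon-chlorine bond should be stretched past its normal length at the saddle point. The forecaster expected N5-C6 to be longer than a finished ammonium bond because shielding would keep N5 somewhat back.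

The reactant shows C6-Cl7 of length 1.79 Å at the reactant end of the path, and the product shows N5-C6 of length 1.51 Å in the path's last minimum. The saddle point has N5-C6 at 2.01 Å and C6-Cl7 at 2.34 Å at the saddle. For the forming bond, the guess of 2.00 Å for N5-C6 lay 0.01 Å too short. The guess of 2.35 Å for C6-Cl7 ended up 0.01 Å too long. GFN2-xTB yielded charges and Wiberg bond orders. The same structure carries a bond order of 0.38 for N5-C6 in the transition structure, beside a bond order of 0.48 for C6-Cl7. Which partner gives electrons? The substrate has given up charge at the saddle point, and the chloroacetamide has taken up charge at the transition state.

What is the barrier? The neural network potential OrbMol v2 yielded both energies and geometries. Gas-phase electronic energy is meant, counted from the two partners' complex, if nothing else is said. This step has a barrier that comes to 28.5 kcal/mol. The blind guess of 23.0 kcal/mol for the barrier was 5.5 kcal/mol too low. The path was traced from a single initial conformer. The potential imitates ωB97M-V in def2-TZVPD.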